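`CC(C)(C)[N+:8](=[CH2:1])[O-:5].c1coc([C:4]#[CH:9])n1`

What does exchanging the tert-butyl group on N8 of the nitrone for a phenyl group do to the barrier of its cycloaddition with the ethynyl oxazole, and what differs at the transition state?

As drawn, the tert-butyl member is `CC(C)(C)[N+:8](=[CH2:1])[O-:5].c1coc([C:4]#[CH:9])n1>>CC(C)(C)[N:8]1[CH2:1][C:4](c2ncco2)=[CH:9][O:5]1`, and the phenyl member starts from `[CH2:1]=[N+:8]([O-:5])c1ccccc1` and the same alkyne, `[CH:9]#[C:4]c1ncco1`. The varied group stands on N8, an atom that gains no bond of its own. N8 is joined to C1 and to O5, the two nitrone atoms that each gain a bond. The alkyne carries the oxazole ring on C4 and a hydrogen on C9. C1-C4 and O5-C9 form, and the product ring holds N8, C1, C4, C9 and O5.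

The forecaster reasoned that the phenyl ring on N8 would conjugate with the pi system of the nitrone and would give up part of that conjugation at the transition state. The forecaster thought the tert-butyl group too remote from the forming bonds to come into close contact with the alkyne. The forecaster concluded that the tert-butyl member would have the lower barrier and would lie below the other by a definite gap.

What follows is electronic energy at ωB97M-V/def2-TZVP on geometries from B3LYP-D3(BJ)/def2-SVP in the gas phase, with each barrier counted from the separated molecules, wherever nothing else is named. The blind forecast that the tert-butyl member would have the lower barrier does not hold: the barrier in electronic energy above the separated molecules at ωB97M-V/def2-TZVP//B3LYP-D3(BJ)/def2-SVP in the gas phase for the tert-butyl member, 7.4 kcal/mol, is higher than that for the phenyl member, 5.2 kcal/mol. On the size of the gap, the blind forecast of 3.0 kcal/mol for the gap by which the tert-butyl member would lie below the other, both barriers taken in electronic energy above the separated molecules at ωB97M-V/def2-TZVP//B3LYP-D3(BJ)/def2-SVP in the gas phase, came out 5.2 kcal/mol too large. In the calculation, the barrier in electronic energy above the separated molecules at ωB97M-V/def2-TZVP//B3LYP-D3(BJ)/def2-SVP in the gas phase of the phenyl member lies 2.2 kcal/mol below that of the tert-butyl member.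

Next come the two transition states, bond by bond. N8 stands next to C1, and the new bond at C1 is C1-C4. C1-C4 at the transition state of the tert-butyl member, 2.20 Å, is shorter than that bond at the transition state of the phenyl member, 2.25 Å. O5 is the other neighbour of N8, and its new bond is O5-C9. O5-C9 at the transition state of the tert-butyl member, 2.06 Å, is shorter than that bond at the transition state of the phenyl member, 2.13 Å.

Bond orders are Wiberg bond orders in the IAO basis, at B3LYP-D3(BJ)/def2-SVP. Within the one member, C1-C4 and O5-C9 are about equally far along at the transition state of the tert-butyl member. Within the other, C1-C4 and O5-C9 are about equally far along at the transition state of the phenyl member. The two members are about the same in the share of its change in bond order that C1-C4 has made and the share of its change in bond order that O5-C9 has made, all at the transition state. Along the path, the transition state is early in both members.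

At the end of the step, the reaction energy in electronic energy between the separate, relaxed molecules of the two sides at ωB97M-V/def2-TZVP//B3LYP-D3(BJ)/def2-SVP in the gas phase for the phenyl member, -59.5 kcal/mol, is lower than that for the tert-butyl member, -56.4 kcal/mol. For comparison, the barrier in electronic energy above the separated molecules at B3LYP-D3(BJ)/def2-SVP in the gas phase for the phenyl member, 0.4 kcal/mol, is lower than that for the tert-butyl member, 2.8 kcal/mol.

And the O5-C9 distance at the transition state: how does it go with the barrier in this pair?

In this pair the lower barrier in electronic energy above the separated molecules at ωB97M-V/def2-TZVP//B3LYP-D3(BJ)/def2-SVP in the gas phase goes with the longer O5-C9 distance at the transition state.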